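Look at the reactant, `O=[C:2](O)[NH:1][CH2:3][O:5]O`, and read off what sits where. N1 carries one hydrogen and joins two carbons: C2, which also bears a carbonyl oxygen and a hydroxyl group, and the methylene carbon C3. C3 in turn carries O5, the oxygen of a hydroperoxy group that is bonded to carbon. Now look at the products, `[NH:1]=[CH2:3]` and `O=[C:2](O)[O:5]O`. Which bonds must change? C2-O5 forms, N1-C2 breaks, C3-O5 breaks, and C3-N1 rises to a double bond. The four reacting atoms, C2, N1, C3 and O5, make up a ring of four atoms at the transition state.

What would you expect from the drawing alone? The forecaster reasoned that the lone pair on N1 could push toward C3 as O5 departs, so that the loss of O5 from C3 should be further along at the saddle point. The forecaster judged O5 to be a weak nucleophile, and it reasoned that C2 would resist attack since nitrogen and the hydroxyl group feed electrons to it. The forming C2-O5 bond was therefore expected to be still long. The forecaster argued that cleaving N1-C2 would cost the amide stabilisation, and it thought the tight ring would give poor orbital alignment, so the barrier should be high.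

The RGD1 data set reports no path followed from this saddle point at a DFT level; it assigned the saddle point to this reaction with a trained classifier. The saddle point and the energies are the set's: electronic energies at B3LYP-D3/TZVP in the gas phase, each side as the set optimised it, each molecule on its own. Ours, at B3LYP-D3(BJ)/def2-SVP on the set's geometries, are the bond orders (Wiberg, IAO basis) and the IAO charges.

How long are the three bonds in the ring? The optimised saddle point shows lengths of 1.98 Å for C2-O5 and 1.50 Å for N1-C2 and 2.35 Å for C3-O5 at the transition state. For the forming bond, the forecast of 1.95 Å for C2-O5 was 0.03 Å too short, which counts as a hit. The forecast of 1.85 Å for C3-O5 was 0.50 Å too short.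

How far has each bond come? On the two bonds to O5: C3-O5 stands at 72% of its change in bond order, and C2-O5 stands at 30% of its change in bond order. Setting these two side by side, the forecast that C3-O5 would be further along than C2-O5 at the transition state holds: C3-O5 is further along than C2-O5 at the transition state; by the shares of their change, 72% for C3-O5 and 30% for C2-O5. And the bond from nitrogen to the carbonyl carbon? N1-C2 stands at 28% of its change in bond order. The bond orders say the same of the two breaking bonds: the bond order of C3-O5 at the transition state, 0.26, is smaller than that of N1-C2, 0.82. Between carbon and nitrogen you find C3-N1 with a bond order of 1.63 at the transition state. Where does that place the saddle point between the two sides? On average the three forming and breaking bonds stand at 44% of their change in bond order, and the transition state is central.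

Now the energies. How high is the climb? The calculation gives a barrier of 65.5 kcal/mol above the reactant. As to that height, the blind forecast of 42.0 kcal/mol for the barrier was 23.5 kcal/mol too low. Comparing the two sides, you get a reaction energy that comes to 29.8 kcal/mol. For the way back there remains a reverse barrier above the separate products that comes to 35.7 kcal/mol.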